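`C[C@]1(C=O)C[C@@H:5]2[C:4](=O)[O:1][C@H:7]1[CH:2]=[CH:3]2`

Start with what you can read off the drawing. C4 is a carbonyl carbon, bonded to C5 and to the ring oxygen O1, and O1 goes on to C7. C5 and C7 are the two bridgehead carbons. C7 has as its neighbour the quaternary carbon that carries a methyl group and a formyl group, and C5 has as its neighbour the methylene group linked to that same quaternary carbon. C2 and C3 share the double bond of the third bridge, with C2 on C7 and C3 on C5. The step as drawn is `C[C@]1(C=O)C[C@@H:5]2[C:4](=O)[O:1][C@H:7]1[CH:2]=[CH:3]2>>O=[C:4]=[O:1].C[C@]1(C=O)C[CH:5]=[CH:3][CH:2]=[CH:7]1`. As drawn, from left to right, this step is a retro-Diels-Alder loss of carbon dioxide from the bicyclic adduct of a 2-pyrone and an alkene.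

Which bonds must change? Two bonds break, C5-C4 and C7-O1. O1-C4 rises to a double bond in the departing carbon dioxide. C5-C3 and C2-C7 rise to double bonds, and C3-C2 drops to a single bond.

What should you expect from these structures alone? The forecaster reasoned that electrons would run around a closed cycle, with a single transition state and no intermediate. The forecaster thought a polar carbon-oxygen bond would give way more easily than a carbon-carbon bond, and it concluded that C7-O1 should change ahead of C5-C4. The forecaster expected a central transition state, because breaking ordinary single bonds should keep it from being early and the gain from carbon dioxide and a conjugated diene should keep it from being late. The forecaster guessed a figure for the barrier from what bridged lactones of this kind should cost.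

Now follow the path. Energies are given in electronic energy at B3LYP-D3(BJ)/def2-SVP in the gas phase and a barrier is counted from the minimum at the reactant end of the path, unless something else is named. By bond order is meant the Wiberg bond order in the IAO basis, by charge the IAO charge. Keep your eye on C5-C4 and C7-O1: at 27% of the stretch of the path in which the bonds change, the electronic energy at B3LYP-D3(BJ)/def2-SVP in the gas phase is 24.5 kcal/mol above the minimum at the reactant end of the path, with C5-C4 at 1.58 Å (bond order 0.86), C7-O1 at 1.93 Å (0.61).

Where does the transition state lie? The transition state lies at 51% of the stretch of the path in which the bonds change. Now C5-C4 and C7-O1 at that saddle point. The blind forecast that the transition state would be central holds: at the transition state the two breaking bonds stand, on average, at 53% of their change in bond order; under 40% counts as early and over 60% as late, so it is central; the per cent of the stretch measures something else, the place on the way.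

How high is the pass? The calculation puts it at a barrier that comes to 39.6 kcal/mol above the minimum at the reactant end of the path, in electronic energy at ωB97M-V/def2-TZVP//B3LYP-D3(BJ)/def2-SVP in the gas phase. Along the path itself you meet a barrier that comes to 32.3 kcal/mol above the minimum at the reactant end of the path, in electronic energy at B3LYP-D3(BJ)/def2-SVP in the gas phase. The blind forecast of 33.0 kcal/mol for the barrier in electronic energy above the minimum at the reactant end of the path at B3LYP-D3(BJ)/def2-SVP in the gas phase turned out 0.7 kcal/mol too high, which counts as a hit. The blind forecast that the path would run in one stage holds: the path runs in one stage.

Do the two bonds change together or one after the other? The forecast that C7-O1 would change before C5-C4 along the path holds: along the path C5-C4 lags behind C7-O1. C7-O1 reaches half of its change at 38% of the stretch of the path in which the bonds change, and C5-C4 reaches half of its change at 59% of that stretch.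

Then look again at C5-C4 and C7-O1: at 95% of the stretch of the path in which the bonds change, the electronic energy at B3LYP-D3(BJ)/def2-SVP in the gas phase is 12.3 kcal/mol above the minimum at the reactant end of the path, with C5-C4 at 2.34 Å (bond order 0.09), C7-O1 at 2.46 Å (0.02). From the point at 95% of that stretch the energy has 21.4 kcal/mol yet to fall to the minimum at the product end of the path. The step as a whole has a -9.1 kcal/mol reaction energy between the minima at the two ends of the path, in electronic energy at B3LYP-D3(BJ)/def2-SVP in the gas phase.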